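The bonds that have to be made and those that change their order stand between labelled atoms in `Clc1ccc([C:9]#[N+:3][S-:1])cc1.C/[CH:8]=[CH:4]\C=O>>C[C@@H:8]1[S:1][N:3]=[C:9](c2ccc(Cl)cc2)[C@@H:4]1C=O`.

As drawn, from left to right, this step is a 1,3-dipolar cycloaddition of a nitrile sulfide to an alkene.

Two bonds form: C9-C4 and S1-C8. Two further bonds keep their atoms: C9-N3, a triple bond as drawn in the nitrile sulfide, is a double bond in the product, and C4-C8 drops to a single bond.

The nitrile sulfide is a chain of three heavy atoms, C9, N3 and S1. C9 carries a para-chlorophenyl ring and is triply bonded to N3. N3 bears a formal positive charge, and S1, the terminal atom, bears a formal negative charge. The bond between sulfur and nitrogen is drawn single on both sides of the reaction.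

The alkene is an unsaturated aldehyde of four carbons, and C8 and C4 are the two carbons of its double bond. C8 bears a methyl group and one hydrogen; C4 bears the formyl group and one hydrogen. As drawn, the methyl and formyl groups stand on the same side of C4-C8, which makes this the cis alkene. The carbon-oxygen double bond of the formyl group is drawn unchanged on both sides, as are the aryl ring and its chlorine.

The two ends of the chain pair with the two alkene carbons in one particular way: C9 with the formyl-bearing C4, and S1 with the methyl-bearing C8. What is new in the product is a five-membered ring of S1, N3, C9, C4 and C8, free of formal charges, with C4 and C8 as stereocentres of defined configuration.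

Both barriers count from the separated molecules, at B3LYP-D3(BJ)/def2-SVP in the gas phase, with geometries and harmonic frequencies of that level; in this class two molecules meet at the saddle point.

The energy that vibrations keep at absolute zero, the zero-point energy, differs between starting point and saddle point: that difference is added.

This reaction's barrier: 2.3 kcal/mol in electronic energy, 3.4 kcal/mol with zero-point energy; the correction is +1.1 kcal/mol.

Over 491 counted reactions of the class: a median of +1.0 kcal/mol, +0.7 kcal/mol to +1.3 kcal/mol for four in five.

Adding 1.0 kcal/mol to the electronic barrier of each of these reactions gave the one with zero-point energy to within 0.3 kcal/mol in at least four cases in five: the margin to keep.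

Here: 3.3 kcal/mol by the sum, 3.4 kcal/mol by the calculation: 0.1 kcal/mol apart, inside the margin.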